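What does it take for this ketone to get from left to right in `O=[N+]([O-])c1cccc([C:1]2=[C:3](Cl)[CH2:8][C:7](=[O:5])[CH2:6]2)c1>>[O+:5]#[C-:7].O=[N+]([O-])c1cccc([C:1]([C:3](Cl)=[CH2:8])=[CH2:6])c1`, and what does its transition state look like?

Let us begin with what the forecaster could see, and what not. It was shown the structures, the bonds that change and what was asked. It saw no energy, no length and no bond order from the calculation. You can read the same drawing yourself, and it is worth doing slowly. Keep it in front of you; every label below refers to it.

The left side is a five-membered ring of C1, C3, C8, C7 and C6. C1 and C3 carry the ring double bond. C3 bears the chlorine, and C1 bears a benzene ring with a nitro group in the meta position. C7 is the carbonyl carbon, double-bonded to O5, and its ring neighbours are the two methylene carbons C6 and C8. On the right stand carbon monoxide, made of C7 and O5, and an open chain in which C6, C1, C3 and C8 form a diene. Two bonds break, C8-C7 and C6-C7. C1-C6 rises to a double bond, C8-C3 rises to a double bond, C7-O5 rises to a triple bond, and C3-C1 drops to a single bond. As drawn, from left to right, this step is a cheletropic loss of carbon monoxide from a cyclic ketone to a diene.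

The forecaster reasoned from these structures alone. The forecaster reasoned that the barrier would be set by the cost of stretching two carbon-carbon single bonds at once while the carbonyl carbon reorganised toward carbon monoxide. It reasoned that the chlorine and the nitrophenyl group should extend the conjugation of the developing diene and should lower the barrier relative to the bare ring. It expected these substituents to make the two breaking bonds inequivalent. The forecaster judged the aryl group to be the better stabiliser of developing radical or allylic character at C6, which is probably mistaken, since the group sits on C1, the middle carbon of that allyl unit, where it can do little to delocalise a radical. The forecaster expected C6-C7 to be the longer of the two at the transition state. The forecaster assumed an uphill electronic energy change and concluded that the transition state would be central.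

Now let us go through the calculation step by step: the saddle point, its height, the lengths, and then how far each bond has come. What follows is electronic energy with zero-point energy at M06-2X/def2-TZVP on geometries from B3LYP-D3(BJ)/def2-SVP in the gas phase wherever nothing else is named, with each barrier counted from the minimum at the reactant end of the path. The saddle point between the two sides carries a single imaginary frequency of 501i cm-1. The path has a single stage. Reaching that saddle point takes a 52.4 kcal/mol barrier in electronic energy with zero-point energy above the minimum at the reactant end of the path at M06-2X/def2-TZVP//B3LYP-D3(BJ)/def2-SVP in the gas phase. The blind forecast of 45.0 kcal/mol for the barrier in electronic energy with zero-point energy above the minimum at the reactant end of the path at M06-2X/def2-TZVP//B3LYP-D3(BJ)/def2-SVP in the gas phase lies 7.4 kcal/mol under the calculated value. Next comes a reaction energy in electronic energy with zero-point energy between the minima at the two ends of the path at M06-2X/def2-TZVP//B3LYP-D3(BJ)/def2-SVP in the gas phase that comes to 19.8 kcal/mol.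

Now look at the two breaking bonds in the ring. The optimised structures have C8-C7 measuring 1.53 Å at the reactant end of the path and C6-C7 measuring 1.53 Å. From there we move to the saddle point, where the computed geometry shows C8-C7 measuring 2.16 Å at the transition state. The forecast of 2.18 Å for C8-C7 is 0.02 Å longer than the calculated value and counts as a hit. The other breaking bond appears as C6-C7 measuring 2.09 Å. The forecast of 2.30 Å for C6-C7 is 0.21 Å longer than the calculated value. C6-C7 at the transition state, 2.09 Å, is shorter than C8-C7, 2.16 Å. The forecast that C6-C7 would be the longer of the two does not hold. The imaginary mode tells us how the motion is shared: C8-C7 makes up 45% of the stretching of the two breaking bonds in the imaginary mode, and C6-C7 makes up 55% of the stretching of the two breaking bonds in the imaginary mode.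

The look of the transition state comes next, and for that we need a measure beyond lengths. By bond order is meant the Wiberg bond order in the IAO basis, by charge the IAO charge, at B3LYP-D3(BJ)/def2-SVP. The breaking bonds stand as C8-C7 with a bond order of 0.39 at the transition state and C6-C7 with a bond order of 0.43. Along the chain of the diene we find C8-C3 with a bond order of 1.42, C1-C6 with a bond order of 1.38 and C3-C1 with a bond order of 1.34. The carbonyl unit shows C7-O5 with a bond order of 2.26. Now take the atom that leaves the ring, where the charges are C7 with a charge of 0.40 e at the reactant end of the path and C7 with a charge of 0.21 e at the transition state. How far have the two breaking bonds come? C8-C7 has made 60% of its change in bond order, and C6-C7 has made 56% of its change in bond order. On average the two breaking bonds stand at 58% of their change in bond order. C8-C7 and C6-C7 are about equally far along at the transition state, with a synchronicity of 0.97 at the transition state. The blind forecast that the transition state would be central holds: this is a central transition state.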